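In `C[N:5](C)Cc1ccc(Cl)cc1`, the nitrogen N5 carries two methyl groups and a benzyl group whose ring bears a chlorine in the para position. In `N#C[CH2:4][Br:1]`, the methylene carbon C4 carries a cyano group and the bromine Br1. The two molecules meet in `C[N:5](C)Cc1ccc(Cl)cc1.N#C[CH2:4][Br:1]>>C[N+:5](C)(Cc1ccc(Cl)cc1)[CH2:4]C#N.[Br-:1]`. The N5-C4 bond forms and the C4-Br1 bond breaks, and two neutral molecules become a quaternary ammonium cation and a bromide anion. The step drawn here, read from left to right, is a Menshutkin reaction (an amine with an alkyl halide).

From the structures one would expect N5 to attack C4 from the side opposite Br1. The forecaster reasoned that the cyano group would polarize the carbon-bromine bond and take up developing negative character at the transition state. Bromide should be a good leaving group, and the primary carbon C4 should be open to approach from behind. The forecaster expected the groups on nitrogen to raise the barrier slightly. The para chlorine should also raise it a little by drawing electron density from nitrogen. The forecaster concluded that the cyano group would lower the barrier. For the reaction energy, the forecaster expected a release of energy, since the charged products should be well stabilised by the polar continuum. It also reasoned that the new carbon-nitrogen bond would be weakened by the groups on nitrogen and by the electron-poor methylene.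

How high is the saddle point? The level is ωB97M-V/def2-TZVP//B3LYP-D3(BJ)/ma-def2-SVP (with p functions on hydrogen) in a conductor-like polarizable continuum model of acetonitrile and the energies are given in electronic energy, unless something else is named; a barrier is counted from the separated molecules; the geometries were optimised in that medium too. The calculation gives an 11.4 kcal/mol barrier in electronic energy above the separated molecules at ωB97M-V/def2-TZVP//B3LYP-D3(BJ)/ma-def2-SVP (with p functions on hydrogen) in a conductor-like polarizable continuum model of acetonitrile. The blind forecast of 21.0 kcal/mol for the barrier in electronic energy above the separated molecules at ωB97M-V/def2-TZVP//B3LYP-D3(BJ)/ma-def2-SVP (with p functions on hydrogen) in a conductor-like polarizable continuum model of acetonitrile came out 9.6 kcal/mol too high.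

The same saddle point can be quoted in other kinds of energy. The ladder goes on with a 13.0 kcal/mol barrier in electronic energy with zero-point energy above the separated molecules at ωB97M-V/def2-TZVP//B3LYP-D3(BJ)/ma-def2-SVP (with p functions on hydrogen) in a conductor-like polarizable continuum model of acetonitrile, and then with a 12.9 kcal/mol barrier in enthalpy above the separated molecules at ωB97M-V/def2-TZVP//B3LYP-D3(BJ)/ma-def2-SVP (with p functions on hydrogen) in a conductor-like polarizable continuum model of acetonitrile. The next rung is a 25.4 kcal/mol barrier in free energy (harmonic, 1 atm) above the separated molecules at ωB97M-V/def2-TZVP//B3LYP-D3(BJ)/ma-def2-SVP (with p functions on hydrogen) in a conductor-like polarizable continuum model of acetonitrile. The treatment of the low modes then yields a 26.3 kcal/mol barrier in free energy (low modes after Grimme, 1 atm) above the separated molecules at ωB97M-V/def2-TZVP//B3LYP-D3(BJ)/ma-def2-SVP (with p functions on hydrogen) in a conductor-like polarizable continuum model of acetonitrile. The standard state fixes the reference concentration of each dissolved species for which a free energy is quoted. A change of standard state yields a 23.5 kcal/mol barrier in free energy (harmonic, 1 M) above the separated molecules at ωB97M-V/def2-TZVP//B3LYP-D3(BJ)/ma-def2-SVP (with p functions on hydrogen) in a conductor-like polarizable continuum model of acetonitrile and a 24.4 kcal/mol barrier in free energy (low modes after Grimme, 1 M) above the separated molecules at ωB97M-V/def2-TZVP//B3LYP-D3(BJ)/ma-def2-SVP (with p functions on hydrogen) in a conductor-like polarizable continuum model of acetonitrile.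

Where does the count begin? Every barrier so far starts from the separated molecules. The two partners also form a complex, the minimum at the reactant end of the path, and the count can start there instead. That zero yields a 14.6 kcal/mol barrier in electronic energy above the complex of the two partners at ωB97M-V/def2-TZVP//B3LYP-D3(BJ)/ma-def2-SVP (with p functions on hydrogen) in a conductor-like polarizable continuum model of acetonitrile. It also carries a 15.1 kcal/mol barrier in electronic energy with zero-point energy above the complex of the two partners at ωB97M-V/def2-TZVP//B3LYP-D3(BJ)/ma-def2-SVP (with p functions on hydrogen) in a conductor-like polarizable continuum model of acetonitrile and a 14.5 kcal/mol barrier in enthalpy above the complex of the two partners at ωB97M-V/def2-TZVP//B3LYP-D3(BJ)/ma-def2-SVP (with p functions on hydrogen) in a conductor-like polarizable continuum model of acetonitrile. The free energy from the same zero stands as a 16.2 kcal/mol barrier in free energy (low modes after Grimme, 1 M) above the complex of the two partners at ωB97M-V/def2-TZVP//B3LYP-D3(BJ)/ma-def2-SVP (with p functions on hydrogen) in a conductor-like polarizable continuum model of acetonitrile. The distance between the two zeros can also be given on its own. Counted from the complex of the two partners the barrier in electronic energy at B3LYP-D3(BJ)/ma-def2-SVP (with p functions on hydrogen) in a conductor-like polarizable continuum model of acetonitrile is 5.3 kcal/mol higher than counted from the separated molecules. The depth of the complex is no sharp number here: in a double-zeta basis close partners borrow each other's basis functions, and that lowers both the complex and the transition state by a few kcal/mol against the separated molecules.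

Now the far side of the saddle point. The path ends with a reaction energy of -23.1 kcal/mol in electronic energy between the minima at the two ends of the path at ωB97M-V/def2-TZVP//B3LYP-D3(BJ)/ma-def2-SVP (with p functions on hydrogen) in a conductor-like polarizable continuum model of acetonitrile. The calculation also yields a reaction energy of -24.3 kcal/mol in electronic energy between the minima at the two ends of the path at B3LYP-D3(BJ)/ma-def2-SVP (with p functions on hydrogen) in a conductor-like polarizable continuum model of acetonitrile. The step has a reaction energy of -19.6 kcal/mol in electronic energy between the separate, relaxed molecules of the two sides at ωB97M-V/def2-TZVP//B3LYP-D3(BJ)/ma-def2-SVP (with p functions on hydrogen) in a conductor-like polarizable continuum model of acetonitrile. The blind forecast of -12.0 kcal/mol for the reaction energy in electronic energy between the separate, relaxed molecules of the two sides at ωB97M-V/def2-TZVP//B3LYP-D3(BJ)/ma-def2-SVP (with p functions on hydrogen) in a conductor-like polarizable continuum model of acetonitrile came out 7.6 kcal/mol too high.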